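`C=C[N:2]=[N+:8]=[N-:5].CC(=O)N(C)C[C:1]#[CH:9]`

The azide `C=C[N:2]=[N+:8]=[N-:5]` carries a vinyl group on N2. N8 stands in the middle of the azide chain and N5 stands at its end, with no group attached. I fix those three labels and move on. The alkyne partner has two carbons to watch. C9 bears a hydrogen. C1 bears the chain that varies. I take the acetyl(methyl)amino partner as my drawing: `C#CCN(C)C(C)=O`. The whole reaction for that member is `C=C[N:2]=[N+:8]=[N-:5].CC(=O)N(C)C[C:1]#[CH:9]>>C=C[n:2]1[n:8][n:5][c:1](CN(C)C(C)=O)[cH:9]1`. I read two new bonds off it: N2-C9 forms and N5-C1 forms. The product `C=C[n:2]1[cH:9][c:1](CN(C)C(C)=O)[n:5][n:8]1` holds a five-membered ring of three nitrogens and two carbons. In that ring the vinyl group sits on N2 and the chain sits on C1.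

All four members share this azide and this pair of new bonds. Only the chain on C1 changes, so I read each chain in turn. In the acetyl(methyl)amino member, a methylene joins C1 to an amide nitrogen. That nitrogen also bears a methyl group and an acetyl group. The 3-pyridyl partner is `[CH:9]#[C:1]Cc1cccnc1`. It has a methylene on C1, and that methylene bears a ring. The ring is six-membered, with one nitrogen. The 3-furyl partner is `[CH:9]#[C:1]Cc1ccoc1`. Again a methylene stands on C1 and bears a ring. This ring is five-membered, with one oxygen. The acetoxymethyl partner is `[CH:9]#[C:1]CCOC(C)=O`. Here two methylene groups stand between C1 and the ester oxygen.

I sort them by what is drawn. Two members carry a ring on the methylene next to C1. One carries an amide nitrogen on that methylene. One carries its oxygen a carbon further out. That is my grouping, and I commit to it.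

What should the barriers do? The forecaster reasoned that the group on C1 would decide the ranking. It thought that induction and weak contacts with the approaching azide would be the channels. The forecaster expected the amide nitrogen to polarize the triple bond by induction. It judged that the amide carbonyl would be close enough to the forming ring for a stabilizing contact. The acetyl(methyl)amino member was therefore expected to have the lowest barrier. The forecaster reasoned that the pyridine nitrogen would withdraw through the methylene. It pictured the polarizable ring leaning toward the azide. The 3-pyridyl member should then come next. The forecaster thought that the furan oxygen would still withdraw by induction. It judged that the overall effect of that ring would be weaker, which would leave the 3-furyl member third. The forecaster argued that two saturated carbons would cut the ester oxygen off from the alkyne. It expected a plain alkyl-like alkyne with a flexible chain offering the least organized stabilization. The acetoxymethyl member should have the highest barrier.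

Now I need energies. The setting, unless another is named: electronic energy, ωB97M-V/def2-TZVP//B3LYP-D3(BJ)/def2-SVP, the gas phase, with a barrier measured from the separated molecules.

Now the barriers. The blind forecast that the barriers would rise in the order the acetyl(methyl)amino member, the 3-pyridyl member, the 3-furyl member and the acetoxymethyl member holds as far as the calculation tells them apart: in rising order of the barrier in electronic energy above the separated molecules at ωB97M-V/def2-TZVP//B3LYP-D3(BJ)/def2-SVP in the gas phase: the acetyl(methyl)amino member, 19.0 kcal/mol; the 3-furyl member, 20.4 kcal/mol, and the acetoxymethyl member, 20.6 kcal/mol, and the 3-pyridyl member, 20.7 kcal/mol, about the same. Across the four members I note a range of 1.7 kcal/mol between the lowest and the highest value of the barrier in electronic energy above the separated molecules at ωB97M-V/def2-TZVP//B3LYP-D3(BJ)/def2-SVP in the gas phase in the series.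

I ask about one other quantity at a time. Does the reaction energy go along with the barrier? I take the four in turn. The calculation assigns a reaction energy for the acetyl(methyl)amino member of -76.5 kcal/mol in electronic energy between the separate, relaxed molecules of the two sides at ωB97M-V/def2-TZVP//B3LYP-D3(BJ)/def2-SVP in the gas phase. Next I place a reaction energy for the 3-pyridyl member of -73.3 kcal/mol in electronic energy between the separate, relaxed molecules of the two sides at ωB97M-V/def2-TZVP//B3LYP-D3(BJ)/def2-SVP in the gas phase. Then comes a reaction energy for the acetoxymethyl member of -72.9 kcal/mol in electronic energy between the separate, relaxed molecules of the two sides at ωB97M-V/def2-TZVP//B3LYP-D3(BJ)/def2-SVP in the gas phase. Beside these I set a reaction energy for the 3-furyl member of -74.0 kcal/mol in electronic energy between the separate, relaxed molecules of the two sides at ωB97M-V/def2-TZVP//B3LYP-D3(BJ)/def2-SVP in the gas phase.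

Now the two forming bonds at the saddle point. By bond order is meant the Wiberg bond order in the IAO basis, at B3LYP-D3(BJ)/def2-SVP. I begin with the broad position. The transition state is early in all four members.

I pick one member and look at each bond on its own. N2-C9 has covered 23% of the way to its product bond order at the transition state of the acetoxymethyl member, and N5-C1 has covered 23% of the way to its product bond order. At the transition state of the acetoxymethyl member, N5-C1 and N2-C9 are about equally far along.

I repeat the question for the other three, starting from the averages. The two forming bonds have made 22% of their change in bond order on average at the transition state of the acetyl(methyl)amino member. The two forming bonds have made 22% of their change in bond order on average at the transition state of the 3-pyridyl member. The two forming bonds have made 22% of their change in bond order on average at the transition state of the 3-furyl member.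

Then the pair of bonds in each of those three. N5-C1 and N2-C9 are about equally far along at the transition state of the acetyl(methyl)amino member. N5-C1 and N2-C9 are about equally far along at the transition state of the 3-pyridyl member. N5-C1 and N2-C9 are about equally far along at the transition state of the 3-furyl member.

One last quantity remains: how evenly do the two bonds change? The acetoxymethyl chain comes up again here, with a synchronicity of 1.00 at the transition state of the acetoxymethyl member. The calculation places the other three at a synchronicity of 0.98 at the transition state of the acetyl(methyl)amino member, a synchronicity of 0.98 at the transition state of the 3-pyridyl member and a synchronicity of 0.97 at the transition state of the 3-furyl member.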